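The question is how high the barrier of `O=C[c:1]1nc[cH:9][n:4][n:3]1.COC(C[C:7]#[CH:8])OC>>COC(C[c:7]1[c:1](C=O)nc[cH:9][cH:8]1)OC.[N:4]#[N:3]` stands at each of four levels of theory, with the structures taken from one optimisation.

C1-C7 and C9-C8 have to form, and C1-N3 and N4-C9 have to break. In the six-membered ring of `O=C[c:1]1nc[cH:9][n:4][n:3]1`, C1 carries the formyl group, and N3 and N4 link C1 to C9. C7 and C8 are the two alkyne carbons of `[CH:8]#[C:7]CC(OC)OC`: C7 bears the methylene group of the dimethoxy side chain, and C8 bears a hydrogen. The six-membered ring of `COC(C[c:7]1[cH:8][cH:9]cn[c:1]1C=O)OC` holds C1, C7, C8 and C9, and N3 and N4 leave as `N#N`. The saddle point and the minima on both sides were optimised at B3LYP-D3(BJ)/def2-SVP in the gas phase, and every other level is a single point on those structures. As drawn, from left to right, this step is a Diels-Alder reaction of a triazine or pyridazine with an alkyne in which dinitrogen leaves in the same kinetic step. From the saddle point the path followed at this level leads down to the aromatic ring and dinitrogen and passes the bicyclic adduct's geometry without stopping at a minimum.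

What does each change of level do to this barrier? How high does the barrier then stand at each level? What reaction energy goes with each? Energies are given in electronic energy at B3LYP-D3(BJ)/def2-SVP in the gas phase and a barrier is counted from the separated molecules, unless something else is named.

Take the shifts one level at a time. The basis set is the one thing changed in the first shift: in electronic energy in the gas phase, the change from B3LYP-D3(BJ)/def2-SVP to B3LYP-D3(BJ)/def2-TZVP//B3LYP-D3(BJ)/def2-SVP raises the barrier, counted from the separated molecules, by 4.2 kcal/mol. Next comes a change of both functional and basis set: in electronic energy in the gas phase, the change from B3LYP-D3(BJ)/def2-SVP to M06-2X/6-31G(d)//B3LYP-D3(BJ)/def2-SVP raises the barrier, counted from the separated molecules, by 2.9 kcal/mol. The third shift again changes both: in electronic energy in the gas phase, the change from B3LYP-D3(BJ)/def2-SVP to ωB97X-D/6-311+G(d,p)//B3LYP-D3(BJ)/def2-SVP raises the barrier, counted from the separated molecules, by 6.5 kcal/mol.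

Turning to the barriers themselves, level after level on the same structures (the saddle point and the minima on both sides, from B3LYP-D3(BJ)/def2-SVP), the barrier in electronic energy above the separated molecules in the gas phase reads 16.2 kcal/mol at B3LYP-D3(BJ)/def2-SVP, 20.4 kcal/mol at B3LYP-D3(BJ)/def2-TZVP, 19.1 kcal/mol at M06-2X/6-31G(d) and 22.7 kcal/mol at ωB97X-D/6-311+G(d,p).

Now the two ends of the step, in the same order of levels. The step as drawn carries a -106.0 kcal/mol reaction energy between the separate, relaxed molecules of the two sides, in electronic energy at B3LYP-D3(BJ)/def2-SVP in the gas phase. The next value is a -104.0 kcal/mol reaction energy between the separate, relaxed molecules of the two sides, in electronic energy at B3LYP-D3(BJ)/def2-TZVP//B3LYP-D3(BJ)/def2-SVP in the gas phase. Then comes a -106.4 kcal/mol reaction energy between the separate, relaxed molecules of the two sides, in electronic energy at M06-2X/6-31G(d)//B3LYP-D3(BJ)/def2-SVP in the gas phase. The final value is a -105.8 kcal/mol reaction energy between the separate, relaxed molecules of the two sides, in electronic energy at ωB97X-D/6-311+G(d,p)//B3LYP-D3(BJ)/def2-SVP in the gas phase.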